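`C[CH:4]([C:6](N)=O)[C:5](N)=[C:8]=N`

Student: How high is the barrier when the amide carbon C6 shifts from C4 to C8 in `CC(C(N)=O)C(N)=C=N`, and how close does a forecast from the drawing alone come?

Tutor: Let us begin with what the forecaster could see. It had the two drawn structures, the list of bonds that change, and the level and medium of the calculation. It had no energy, no distance and no bond order. The labelled reaction is `C[CH:4]([C:6](N)=O)[C:5](N)=[C:8]=N>>[H]/N=[C:8]([C:6](N)=O)\[C:5](N)=[CH:4]/C`. In the reactant C6, the carbon of the amide group, is bonded to C4, which also carries a methyl group and a hydrogen. C4 is bonded to C5, which carries an amino group, and C5 is doubly bonded to C8, the middle carbon of a cumulated unit that closes with nitrogen. In the product C6 is bonded to C8. Between the two drawings C6-C4 breaks and C6-C8 forms. The bond C8-C5 drops to a single bond, and C5-C4 rises to a double bond. The four reacting atoms C4, C5, C8 and C6 make up a ring of four at the saddle point.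

Now the reasoning of the forecaster. The forecaster pictured C6 bridging the three-carbon fragment, partly bonded to both of its outer carbons. It reasoned that such a shift would be very costly for a plain alkyl carbon. The forecaster argued that an acyl-type carbon should migrate more easily, since its carbonyl and amino substituents could let it carry charge while bridging. It thought that the methyl group on C4 would steady the positive character left behind, and that the amino group on C5 would feed electron density into the fragment. The forecaster judged C8 to be a reactive carbon that should readily accept a new bond. From a breaking bond at a saturated carbon and a forming bond at a reactive one, it expected roughly balanced bonding, with the breaking bond somewhat the longer of the two and the transition state central. The forecaster concluded that the barrier should be demanding but reachable.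

What does the calculation give for the geometry? The saddle point shows 1.77 Å for C6-C4 and 1.78 Å for C6-C8 at the transition state. For the bonding a convention is needed: the bond orders are of Wiberg's kind, in the IAO basis and the charges are IAO charges, at B3LYP-D3(BJ)/def2-SVP on the data set's geometries. The migrating carbon is held by C6-C4 with a bond order of 0.64 at the transition state and by C6-C8 with a bond order of 0.57. On how far each has changed: C6-C4 stands at 32% of its change in bond order, and C6-C8 stands at 62% of its change in bond order. The calculation also gives an average: on average the two forming and breaking bonds stand at 47% of their change in bond order.

Next come the energies, and here too a convention: what follows is electronic energy at B3LYP-D3/TZVP in the gas phase wherever nothing else is named, with each barrier counted from the reactant as the data set optimised it on its own. The energies are the RGD1 data set's own, at B3LYP-D3/TZVP; the set assigned the saddle point to this reaction with a trained classifier and reports no path followed from it at a DFT level; bond orders and charges are ours, at B3LYP-D3(BJ)/def2-SVP on the data set's geometries. The data set lists this step in the opposite direction: the side told here as the reactant is the one that it lists as the product, and the barrier told here is counted from the data set's own energies of the saddle point and of that side. For the shift the calculation gives a 67.3 kcal/mol barrier in electronic energy at B3LYP-D3/TZVP in the gas phase (above the reactant as the data set optimised it on its own). Between the two sides it gives a -14.9 kcal/mol reaction energy in electronic energy at B3LYP-D3/TZVP in the gas phase (between the molecules of the two sides, each as the data set optimised it on its own). The way back has an 82.2 kcal/mol reverse barrier in electronic energy at B3LYP-D3/TZVP in the gas phase (above the product as the data set optimised it on its own).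

That leaves the verdicts, item by item. On the look of the saddle point: the blind forecast that the transition state would be central holds: the transition state is central. On the breaking bond: the blind forecast of 2.15 Å for C6-C4 at the transition state came out 0.38 Å too long. On the forming bond: the forecast of 2.05 Å for C6-C8 came out 0.27 Å too long. On the height of the climb: the blind forecast of 38.0 kcal/mol for the barrier in electronic energy at B3LYP-D3/TZVP in the gas phase (above the reactant as the data set optimised it on its own) came out 29.3 kcal/mol too low.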